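`CO[C:7]#[CH:2].C=[CH:1][CH3:9]`

Both reactions share the same hydrogen source, `C=[CH:1][CH3:9]`, and the same bookkeeping of bonds. Propene gives up two hydrogen atoms, H1 on C1 and H9 on C9, to the two carbons of a triple bond. C1-H1 breaks and C9-H9 breaks; C7-H1 forms and C2-H9 forms. The products are allene, `C=C=C`, and an alkene. The six reacting atoms form a ring at the saddle point in each case. The labelled equation for the methoxy member is `CO[C:7]#[CH:2].C=[CH:1][CH3:9]>>CO[CH:7]=[CH2:2].C=[C:1]=[CH2:9]`.

What is changed is the group on C7, an atom that itself receives a hydrogen: a methoxy group in `[CH:2]#[C:7]OC`, a cis iminomethyl group in `[H]/N=C\[C:7]#[CH:2]`. C2, the unsubstituted alkyne carbon, sits next to the changed position. Three questions are open. How high is each barrier? Does the hydrogen going to C7 respond to the group on that carbon, and does the partner hydrogen at C2 respond as well? Where does each reaction end in energy?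

Throughout, energies are given in electronic energy at B3LYP-D3/TZVP in the gas phase, unless something else is named, and a barrier is counted from the separate reactants, each as the data set optimised it on its own. The energies are the RGD1 data set's own, at B3LYP-D3/TZVP; the set assigned each saddle point to its reaction with a trained classifier and reports no path followed from any of them at a DFT level; bond orders and charges are ours, at B3LYP-D3(BJ)/def2-SVP on the data set's geometries. On the barriers the calculation gives a plain result: the barrier in electronic energy at B3LYP-D3/TZVP in the gas phase (above the separate reactants, each as the data set optimised it on its own) of the iminomethyl (cis) member and that of the methoxy member lie 0.6 kcal/mol apart, which counts as about the same.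

For the comparison of the two saddle points, by bond order is meant the Wiberg bond order in the IAO basis, at B3LYP-D3(BJ)/def2-SVP on the data set's geometries. The bond at the substituted carbon is taken up at once: the share of its change in bond order that C7-H1 has made at the transition state of the methoxy member, 44%, is larger than the share of its change in bond order that H1-C7 has made at the transition state of the iminomethyl (cis) member, 36%. In distance, H1-C7 at the transition state of the iminomethyl (cis) member, 1.49 Å, is longer than C7-H1 at the transition state of the methoxy member, 1.38 Å. The same hydrogen is released by C1, where the share of its change in bond order that C1-H1 has made at the transition state of the methoxy member, 45%, is larger than that at the transition state of the iminomethyl (cis) member, 39%, and C1-H1 at the transition state of the methoxy member, 1.30 Å, is longer than that bond at the transition state of the iminomethyl (cis) member, 1.25 Å.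

The other hydrogen, H9, is shared between C9 and C2. For the new bond, the share of its change in bond order that H9-C2 has made at the transition state of the iminomethyl (cis) member, 60%, is larger than the share of its change in bond order that C2-H9 has made at the transition state of the methoxy member, 45%, and C2-H9 at the transition state of the methoxy member, 1.39 Å, is longer than H9-C2 at the transition state of the iminomethyl (cis) member, 1.26 Å. For the bond being given up, the share of its change in bond order that C9-H9 has made at the transition state of the iminomethyl (cis) member, 61%, is larger than that at the transition state of the methoxy member, 47%, and C9-H9 at the transition state of the methoxy member, 1.34 Å, is shorter than that bond at the transition state of the iminomethyl (cis) member, 1.49 Å.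

How evenly do the two transfers stand within each member? In one, at the transition state of the methoxy member, C2-H9 and C7-H1 are about equally far along, and C9-H9 and C1-H1 are about equally far along at the transition state of the methoxy member. In the other, at the transition state of the iminomethyl (cis) member, H1-C7 is less advanced than H9-C2, and C9-H9 is further along than C1-H1 at the transition state of the iminomethyl (cis) member. By the calculation's classification, the transition state is central in both members.

There remains the energy of the product side, for which the calculation finds that the reaction energy in electronic energy at B3LYP-D3/TZVP in the gas phase (between the molecules of the two sides, each as the data set optimised it on its own) for the iminomethyl (cis) member, -6.5 kcal/mol, is higher than that for the methoxy member, -14.3 kcal/mol.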